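A: The forecaster saw the structures, the bonds that change, the level and the medium, and it saw no number from the calculation.
B: Then show me the step as it saw it.
A: As drawn: `N#Cc1ccc([C@H:5]2[CH:9]=[CH:8][CH2:6][S@:7](=O)[O:4]2)cc1>>N#Cc1ccc(/[CH:5]=[CH:9]\[CH:8]=[CH2:6])cc1.O=[S:7]=[O:4]`
B: What class of step is that?
A: As drawn, from left to right, this step is a retro-hetero-Diels-Alder loss of sulfur dioxide from a sultine to a diene.
B: Read me the ring.
A: The ring has six members as drawn: C5, C9, C8, C6, S7 and O4. C5 carries the aryl ring with its cyano group, C6 is a methylene end, and S7 carries a further oxygen outside the ring.
B: What has to change?
A: C6-S7 breaks and C5-O4 breaks. C8-C9 drops to a single bond. C6-C8 rises to a double bond, C9-C5 rises to a double bond, and O4-S7 rises to a double bond.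
B: What did the forecaster make of C5?
A: The forecaster reasoned that the aryl ring would stabilise positive charge or radical character at C5 through benzylic conjugation. It argued that the carbon-oxygen bond would be the weaker of the two breaking bonds. It expected that bond to be stretched well past its equilibrium value at the transition state.
B: And the sulfur side?
A: The forecaster reasoned that the carbon-sulfur bond would be long from the outset because sulfur is a large atom. It expected even a small fractional stretch to give a long distance.
B: What about the height of the barrier?
A: The forecaster thought the cyano group would slightly raise the cost of building positive character at C5. It expected conjugation of the forming diene with the aryl ring to offset this and to bring the barrier down somewhat.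
B: And the look of the transition state?
A: The forecaster concluded that it would be central because both bonds should be strongly stretched and the diene should be largely formed while the fragments still interact.
B: Take the carbon-sulfur bond now.
A: The optimised structures have C6-S7 at 1.85 Å at the reactant end of the path and C6-S7 at 2.23 Å at the transition state. The forecast of 2.45 Å for C6-S7 is 0.22 Å longer than the calculated value.
B: The carbon-oxygen bond?
A: Computed, it stands as C5-O4 at 1.43 Å at the reactant end of the path and C5-O4 at 2.00 Å at the transition state. On that distance, the forecast of 2.10 Å for C5-O4 is 0.10 Å longer than the calculated value and counts as a hit.
B: What motion carries the molecule across the saddle point?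
A: The saddle point has a single imaginary frequency of 355i cm-1. C6-S7 makes up 32% of the stretching of the two breaking bonds in the imaginary mode, and C5-O4 makes up 68% of the stretching of the two breaking bonds in the imaginary mode.
B: How many stages are there?
A: The path runs in one stage.
B: Now the height.
A: Barriers are counted from the reactant at its lowest located minimum; unless something else is named they are given in electronic energy, in the gas phase, at ωB97M-V/def2-TZVP//B3LYP-D3(BJ)/def2-SVP. The path computed for this step runs through the endo saddle point. The climb comes out as a 26.3 kcal/mol barrier in electronic energy above the reactant at its lowest located minimum at ωB97M-V/def2-TZVP//B3LYP-D3(BJ)/def2-SVP in the gas phase. The blind forecast of 27.0 kcal/mol for the barrier in electronic energy above the reactant at its lowest located minimum at ωB97M-V/def2-TZVP//B3LYP-D3(BJ)/def2-SVP in the gas phase lies 0.7 kcal/mol over the calculated value and counts as a hit.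
B: And the two ends of the step?
A: Between the two sides the calculation has an 8.2 kcal/mol reaction energy in electronic energy between the separate, relaxed molecules of the two sides at ωB97M-V/def2-TZVP//B3LYP-D3(BJ)/def2-SVP in the gas phase.
B: What does the bonding look like at the saddle point?
A: Charges are IAO charges and bond orders are Wiberg bond orders in the IAO basis, at B3LYP-D3(BJ)/def2-SVP. Along the carbon chain the saddle point shows a bond order of 1.34 for C6-C8 at the transition state, a bond order of 1.35 for C9-C5 and a bond order of 1.50 for C8-C9. The ring's sulfur-oxygen link shows a bond order of 1.09 for O4-S7.
B: Where does the charge sit on those two atoms?
A: The ring oxygen appears as O4 with a charge of -0.57 e at the reactant end of the path and O4 with a charge of -0.71 e at the transition state. The sulfur appears as S7 with a charge of 1.25 e at the reactant end of the path and S7 with a charge of 1.28 e at the transition state.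
B: And the two breaking bonds?
A: The bond order of C6-S7 at the transition state, 0.44, is larger than that of C5-O4, 0.37. C6-S7 has made 51% of its change in bond order at the transition state, and C5-O4 has made 61% of its change in bond order. The two breaking bonds have made 56% of their change in bond order on average, and the calculation adds a synchronicity of 0.90 at the transition state.
B: So what of the look of the transition state?
A: The blind forecast that the transition state would be central holds: the transition state is central.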